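Which bonds change in the step `CC(=O)O/[CH:5]=[CH:6]/[CH:8]=[CH2:4].[CH2:3]=[CH2:1]>>CC(=O)O[C@H:5]1[CH:6]=[CH:8][CH2:4][CH2:3][CH2:1]1`, what sits at its reacting atoms, and how does its barrier stand among those of its class?

The step drawn here, read from left to right, is a Diels-Alder reaction.

Two bonds have to be made, C4-C3 and C5-C1, and each joins an end of the diene to a carbon of ethene. No bond breaks outright as drawn. C3-C1 drops to a single bond, C4-C8 drops to a single bond, C6-C5 drops to a single bond, and C8-C6 rises to a double bond. The diene `[CH2:4]=[CH:8]/[CH:6]=[CH:5]/OC(C)=O` is a chain of four carbons, C5, C6, C8 and C4, with its double bonds at the two ends of the chain. Its end C5 carries one hydrogen and the acetoxy group, attached through the ester oxygen, and its other end C4 is a bare methylene. Ethene `[CH2:3]=[CH2:1]` brings two methylene ends, C3 and C1, with no substituent on either. In the product `CC(=O)O[C@H:5]1[CH:6]=[CH:8][CH2:4][CH2:3][CH2:1]1` the new bonds close a six-membered carbon ring, and C5 is now a stereocentre that bears the acetoxy group, one hydrogen, C6 and C1.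

One level throughout, B3LYP-D3(BJ)/def2-SVP, geometries and harmonic frequencies included; 298.15 K, ideal gases at 1 atm each; in this class two molecules meet at the saddle point; each barrier is taken from the separated molecules. From electronic to Gibbs free energy a barrier adds three changes: zero-point energy, thermal enthalpy, and entropy times minus the temperature. This step has an electronic barrier of 14.4 kcal/mol; in free energy it stands at 28.5 kcal/mol: a correction of +14.1 kcal/mol. Two molecules become one unit at the saddle point, so free motion turns into vibration: the entropy term alone comes to +13.0 kcal/mol. In the 3,917 steps counted for this class the median correction is +15.0 kcal/mol, four in five from +14.2 kcal/mol to +15.8 kcal/mol; this step's correction lies under that range. Adding 15.0 kcal/mol to the electronic barrier of each of these steps gave the one in free energy to within 0.8 kcal/mol in at least four cases in five: the margin to keep. Here: 29.4 kcal/mol by the sum, 28.5 kcal/mol by the calculation: 0.9 kcal/mol apart, outside the margin.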